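`C[C:6](C)([OH:4])[C:3](C)(C)[CH:7]=O`

C6 is a tertiary carbon that carries two methyl groups and a hydroxyl group, whose oxygen is O4. Its neighbour C3 carries two methyl groups as well, and its remaining bond goes to the formyl group through C7. The hydroxyl group and the formyl group thus stand on adjacent carbons, with C6 and C3 lying between O4 and C7. The step as drawn is `C[C:6](C)([OH:4])[C:3](C)(C)[CH:7]=O>>C[C:6](C)=[C:3](C)C.O=[CH:7][OH:4]`. One molecule gives two: an alkene that bears all four methyl groups, and formic acid. Comparing the two sides, C7-O4 forms, C3-C7 breaks and C6-O4 breaks, while C6-C3 rises to a double bond. The hydroxyl group therefore passes from C6 to C7, and the formyl carbon leaves C3 with it. At the saddle point of this step the reacting atoms form a ring of four atoms. The saddle point and the minima on both sides were optimised at B3LYP-D3(BJ)/def2-SVP in the gas phase, and each of the other levels is a single point on those geometries. How high is the barrier at the geometry's own level? What do the other levels give for the same saddle point, and how large is each shift against that first figure? How do the two ends of the path compare in energy?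

Unless something else is named, an energy here is an electronic energy at B3LYP-D3(BJ)/def2-SVP in the gas phase, and a barrier is counted from the minimum at the reactant end of the path. At the geometry's own level, the step has a barrier of 49.4 kcal/mol in electronic energy above the minimum at the reactant end of the path at B3LYP-D3(BJ)/def2-SVP in the gas phase. The first single point gives the step a barrier of 49.1 kcal/mol in electronic energy above the minimum at the reactant end of the path at B3LYP/def2-SVP//B3LYP-D3(BJ)/def2-SVP in the gas phase. Two further single points change both the functional and the basis set. One of them assigns the step a barrier of 56.2 kcal/mol in electronic energy above the minimum at the reactant end of the path at M06-2X/def2-TZVP//B3LYP-D3(BJ)/def2-SVP in the gas phase. The other yields a barrier of 53.6 kcal/mol in electronic energy above the minimum at the reactant end of the path at ωB97M-V/def2-TZVP//B3LYP-D3(BJ)/def2-SVP in the gas phase.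

Now the two ends of the path, taken in the same order of levels. For the geometry's own level, the calculation has a reaction energy in electronic energy between the minima at the two ends of the path at B3LYP-D3(BJ)/def2-SVP in the gas phase that comes to -3.2 kcal/mol. Next in the sequence stands a reaction energy in electronic energy between the minima at the two ends of the path at B3LYP/def2-SVP//B3LYP-D3(BJ)/def2-SVP in the gas phase that comes to -5.6 kcal/mol. Then comes a reaction energy in electronic energy between the minima at the two ends of the path at M06-2X/def2-TZVP//B3LYP-D3(BJ)/def2-SVP in the gas phase that comes to 0.7 kcal/mol. The last single point returns a reaction energy in electronic energy between the minima at the two ends of the path at ωB97M-V/def2-TZVP//B3LYP-D3(BJ)/def2-SVP in the gas phase that comes to 1.1 kcal/mol.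

How far does each barrier stand from the figure at the geometry's own level? The dispersion term comes up for the first comparison. At B3LYP-D3(BJ)/def2-SVP, in electronic energy, the D3(BJ) dispersion term moves the barrier, counted from the minimum at the reactant end of the path, by 0.3 kcal/mol, which counts as about the same. Two shifts remain, both for single points with the other basis set. Taking these levels in the same order, in electronic energy in the gas phase, the change from B3LYP-D3(BJ)/def2-SVP to M06-2X/def2-TZVP//B3LYP-D3(BJ)/def2-SVP raises the barrier, counted from the minimum at the reactant end of the path, by 6.8 kcal/mol. For the last of them, in electronic energy in the gas phase, the change from B3LYP-D3(BJ)/def2-SVP to ωB97M-V/def2-TZVP//B3LYP-D3(BJ)/def2-SVP raises the barrier, counted from the minimum at the reactant end of the path, by 4.2 kcal/mol.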